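`[H]/[N:5]=[CH:9]/[N:2]=[C:8](N)N`

The bonds to be made and broken between C8, N2, C9 and N5 are read from `[H]/[N:5]=[CH:9]/[N:2]=[C:8](N)N>>N[C:8]1(N)[N:2]=[CH:9][NH:5]1`. A class means here the same pattern of bonds that form, break or change their order, between the same elements; its members are steps of two public data sets, computed anew.

What is the reactant? It is an open chain with no ring, and its backbone runs N5, C9, N2, C8. N5 carries one hydrogen and a double bond to C9. C9 carries one hydrogen and a single bond to N2. N2 carries no hydrogen and a double bond to C8. C8 bears two amino groups as well. Every atom is formally neutral.

Which bond has to be made? C8-N5 forms, and it joins the two ends of the backbone. The two atoms at these ends are the amino-bearing carbon and the nitrogen with the hydrogen.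

Which bonds have to be broken? None comes apart: every pair of atoms bonded in the reactant stays bonded in the product.

What becomes of the three bonds of the backbone? C8-N2 drops to a single bond. C9-N5 drops to a single bond. C9-N2 rises to a double bond. The two amino groups stay on C8, and their bonds to C8 stand outside the list of changes.

What shape do the reacting atoms take at the saddle point? They form a ring of four atoms: C8, N2, C9 and N5.

What is new in the product? `N[C:8]1(N)[N:2]=[CH:9][NH:5]1` holds a four-membered ring. C8 now has four single bonds, two of them to the amino groups and two within the ring, and N5 now has two single bonds to carbon besides its hydrogen.

Electronic energies in the gas phase, barriers from the minimum at the reactant end of the path; both levels on geometries from B3LYP-D3(BJ)/def2-SVP.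

Between M06-2X/def2-TZVP and ωB97M-V/def2-TZVP this step's barrier moves by -1.7 kcal/mol: from 42.2 kcal/mol to 40.5 kcal/mol. For that change the class's median is -1.9 kcal/mol over 33 steps computed alike; eight of ten lie between -2.3 kcal/mol and -1.4 kcal/mol; this step lies inside that span. For a next step of this class computed alike: add the class's median to the barrier at M06-2X/def2-TZVP and allow for 0.5 kcal/mol: in eight of ten or more of these steps the sum lay that near the barrier at ωB97M-V/def2-TZVP. For this step too the sum came within the allowance: 40.3 kcal/mol, 0.2 kcal/mol from its barrier at ωB97M-V/def2-TZVP; without the median added the miss is 1.7 kcal/mol; this step is itself among the 33 steps counted.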